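Let us put the step on the board: `FC(F)(F)O[C:6]1=[C:3](C(F)(F)F)[CH2:2][N:7]=[N:8][CH2:1]1>>FC(F)(F)O[C:6]([C:3](C(F)(F)F)=[CH2:2])=[CH2:1].[N:7]#[N:8]`. We start with what sits where. C6 carries the trifluoromethoxy group and C3 carries the trifluoromethyl group, and these two carbons share the ring's carbon-carbon double bond. C1 and C2 are methylene carbons: C1 is joined to C6 and N8, and C2 is joined to C3 and N7. The ring as drawn has six members, and its two nitrogens are doubly bonded to each other. On the right stand a diene and dinitrogen, so C2-N7 and C1-N8 break. C2-C3 and C6-C1 each rise to a double bond, N7-N8 rises to a triple bond, and C3-C6 drops to a single bond.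

As drawn, from left to right, this step is a retro-Diels-Alder loss of dinitrogen from a 3,6-dihydropyridazine to a diene.

We optimised the saddle point and the minima on both sides at B3LYP-D3(BJ)/def2-SVP, and each further level we take up is a single point on those geometries. Two questions go on the board. How high is the barrier at each level, and what reaction energy stands beside it?

The level is B3LYP-D3(BJ)/def2-SVP in the gas phase and the energies are given in electronic energy, unless something else is named; a barrier is counted from the reactant at its lowest located minimum. For the geometry's own level, we write down a 9.0 kcal/mol barrier in electronic energy above the reactant at its lowest located minimum at B3LYP-D3(BJ)/def2-SVP in the gas phase, and next to it a reaction energy of -32.8 kcal/mol in electronic energy between the separate, relaxed molecules of the two sides at B3LYP-D3(BJ)/def2-SVP in the gas phase.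

We begin with the same family of names. The next entry has a 7.2 kcal/mol barrier in electronic energy above the reactant at its lowest located minimum at B3LYP-D3(BJ)/def2-TZVP//B3LYP-D3(BJ)/def2-SVP in the gas phase, along with a reaction energy of -38.8 kcal/mol in electronic energy between the separate, relaxed molecules of the two sides at B3LYP-D3(BJ)/def2-TZVP//B3LYP-D3(BJ)/def2-SVP in the gas phase. Set against B3LYP-D3(BJ)/def2-SVP, B3LYP-D3(BJ)/def2-TZVP//B3LYP-D3(BJ)/def2-SVP lowers the barrier, counted from the reactant at its lowest located minimum, by 1.8 kcal/mol, both in electronic energy in the gas phase. Another member of that family brings an 8.5 kcal/mol barrier in electronic energy above the reactant at its lowest located minimum at B3LYP/6-31G(d)//B3LYP-D3(BJ)/def2-SVP in the gas phase, along with a reaction energy of -35.0 kcal/mol in electronic energy between the separate, relaxed molecules of the two sides at B3LYP/6-31G(d)//B3LYP-D3(BJ)/def2-SVP in the gas phase. Set against B3LYP-D3(BJ)/def2-SVP, B3LYP/6-31G(d)//B3LYP-D3(BJ)/def2-SVP moves the barrier, counted from the reactant at its lowest located minimum, by 0.5 kcal/mol, which counts as about the same, both in electronic energy in the gas phase.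

Now we change the family and keep the basis set of that last entry. Here we write an 11.3 kcal/mol barrier in electronic energy above the reactant at its lowest located minimum at M06-2X/6-31G(d)//B3LYP-D3(BJ)/def2-SVP in the gas phase, beside a reaction energy of -33.8 kcal/mol in electronic energy between the separate, relaxed molecules of the two sides at M06-2X/6-31G(d)//B3LYP-D3(BJ)/def2-SVP in the gas phase. Set against B3LYP-D3(BJ)/def2-SVP, M06-2X/6-31G(d)//B3LYP-D3(BJ)/def2-SVP raises the barrier, counted from the reactant at its lowest located minimum, by 2.3 kcal/mol, both in electronic energy in the gas phase.

Two further names remain for the board. The first brings a 12.7 kcal/mol barrier in electronic energy above the reactant at its lowest located minimum at ωB97X-D/def2-TZVP//B3LYP-D3(BJ)/def2-SVP in the gas phase, with a reaction energy of -36.0 kcal/mol in electronic energy between the separate, relaxed molecules of the two sides at ωB97X-D/def2-TZVP//B3LYP-D3(BJ)/def2-SVP in the gas phase. Set against B3LYP-D3(BJ)/def2-SVP, ωB97X-D/def2-TZVP//B3LYP-D3(BJ)/def2-SVP raises the barrier, counted from the reactant at its lowest located minimum, by 3.7 kcal/mol, both in electronic energy in the gas phase. The second brings an 11.5 kcal/mol barrier in electronic energy above the reactant at its lowest located minimum at ωB97M-V/def2-TZVP//B3LYP-D3(BJ)/def2-SVP in the gas phase, with a reaction energy of -38.5 kcal/mol in electronic energy between the separate, relaxed molecules of the two sides at ωB97M-V/def2-TZVP//B3LYP-D3(BJ)/def2-SVP in the gas phase. Set against B3LYP-D3(BJ)/def2-SVP, ωB97M-V/def2-TZVP//B3LYP-D3(BJ)/def2-SVP raises the barrier, counted from the reactant at its lowest located minimum, by 2.5 kcal/mol, both in electronic energy in the gas phase.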